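I begin with the rings and how they are joined. In `c1c(Cl)c[c:4]([c:1]([cH:9]1)-[c:3]1[c:2](cn(-c2ccccc2)[n:8]1)/[CH:5]=C1\SC(N(CCCn2ccc3c2cccc3)C1=O)=O)Cl`, compound P, I find a pyrazole ring with a phenyl ring on one of its nitrogens. Its C3 is bonded to C1 of a dichlorophenyl ring, and that single bond C3-C1 is my axis. Its C2 carries the alkene carbon C5. From C5 a double bond leads to a thiazolidinedione ring. The nitrogen of that ring holds a propyl chain, and the chain ends on the nitrogen of an indole.

In `c1cc2c([n:10][c:11]([n:12]([NH:13]C(=O)c3sc4ccccc4c3Cl)c2=O)-[c:16]2[c:14](ccc[cH:15]2)Cl)cc1`, compound Q, I find a quinazolinone: a benzene ring fused to a pyrimidinone ring. Its C11 is bonded to C16 of a chlorophenyl ring, and C11-C16 is the axis here. Its N12 carries N13, an amide nitrogen. The acyl group on N13 ends in a chlorobenzothiophene.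

Each shows the passage of two linked aromatic rings through a common plane. I compare the axes by eye. Both start from a chlorinated benzene ring. Both end on a heteroaromatic ring with nitrogen in it. The differences sit first in the partner ring: a pyrazole for compound P, a quinazolinone for compound Q. The benzene ring of compound P also holds a further chlorine, away from the axis. The origin of geometries and energies is a neural network potential, OrbMol v2.

I take compound P first and go round its axis atom by atom. Next to the axis of compound P, C4 bears a chlorine, C9 bears a hydrogen, C2 bears an alkene or imine carbon and N8 is bare. Now I picture the ring turning through the plane. Going through the plane brings C2 of compound P past C9 and N8 past C4. The twist of one ring against the other of compound P moves from about 55° through 9° at the saddle point to about 60°. H5 sits on the alkene carbon C5, and H9 sits on C9. Where C2 of compound P passes C9, H5···H9 closes to 1.93 Å at the transition state. A turn about C5-C2 of compound P comes with the motion.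

Now the energies. Energies are gas-phase electronic energy, counted from the first minimum. The path tops out at a saddle point 6.7 kcal/mol above the start for compound P. A single starting conformer stands behind each barrier. The end of compound P lies at 0.0 kcal/mol against the start, which counts as level.

I turn to the other drawing and walk round its axis the same way. Next to the axis of compound Q, N10 is bare, N12 bears a nitrogen substituent, C15 bears a hydrogen and C14 bears a chlorine. The substituent on N12 is the amide nitrogen N13, and H15 sits on C15. In the flat form of compound Q N12 lines up with C15, and N10 with C14. At the transition state the twist about C11-C16 of compound Q comes to 5°; it is about 70° at the start and about 65° at the end. Where N12 of compound Q passes C15, the nearest approach is N13···H15 at 2.06 Å. The path here goes over a barrier of 16.9 kcal/mol for compound Q. The second minimum of compound Q sits 3.6 kcal/mol above the first.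

The potential approximates ωB97M-V/def2-TZVPD. Every bond stays in place along each path. A single saddle point was located for each molecule, and others may exist. I now set the top energies side by side. Compound P passes over a barrier 10.2 kcal/mol lower than that of compound Q. I look back at the drawings: a pyrazole with its alkene arm, a quinazolinone with its amide arm. These are different molecules, so a gap in barrier need not come from the axis alone.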